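`FC(F)(F)[C@@H:6]1[CH:3]=[CH:9][CH:8]=[CH:5]1`

H6-C6 breaks and H6-C5 forms in this reaction: `FC(F)(F)[C@@H:6]1[CH:3]=[CH:9][CH:8]=[CH:5]1>>FC(F)(F)[C:6]1=[CH:3][CH:9]=[CH:8][CH2:5]1`. The step drawn here, read from left to right, is a [1,5]-sigmatropic hydrogen shift.

The starting molecule is a cyclopentadiene: a five-membered carbon ring with two double bonds, C3-C9 and C8-C5, joined through the single bond C9-C8. The fifth ring atom, C6, is the one saturated carbon of the ring. Besides its ring neighbours C3 and C5, it carries the hydrogen H6 and a trifluoromethyl group. Each of the other four ring carbons carries one hydrogen of its own. C5 is a diene end directly bonded to C6, and it is the atom that takes H6. The hydrogen therefore passes between two neighbouring ring atoms, and nothing from outside the molecule takes part: the drawing has one reactant and one product, made of the same atoms.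

The double bonds of the ring shift with the hydrogen. C6-C3 rises to a double bond. C3-C9 drops to a single bond. C9-C8 rises to a double bond. C8-C5 drops to a single bond. The ring stays five-membered, and the trifluoromethyl group stays on C6.

The product is again a cyclopentadiene, an isomer of the reactant, with its double bonds at C6-C3 and C9-C8. Its saturated carbon is now C5, which holds the former H6 along with its own hydrogen, and C6 carries the trifluoromethyl group as a carbon of a double bond.

Both barriers are electronic energies in the gas phase, counted from the reactant at its lowest located minimum, on geometries from B3LYP-D3(BJ)/def2-SVP. Between B3LYP-D3(BJ)/def2-SVP and ωB97M-V/def2-TZVP this step's barrier moves by +0.9 kcal/mol: from 27.1 kcal/mol to 28.0 kcal/mol. Among the 502 steps of its class computed alike the median move is +3.3 kcal/mol; between +0.8 kcal/mol and +4.5 kcal/mol lie eight of ten: this step lies inside that span. For a next step of this class computed alike: add the class's median to the barrier at B3LYP-D3(BJ)/def2-SVP and allow for 2.5 kcal/mol: so near the sum came to the barrier at ωB97M-V/def2-TZVP in eight of ten or more of these steps. Tried on this step: 30.4 kcal/mol expected, 28.0 kcal/mol found at ωB97M-V/def2-TZVP: off by 2.4 kcal/mol, inside the allowance.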